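Read from its drawing, the step `C[C:5]1=[CH:8][CH:3]=[CH:7]C1.FC(F)(F)[CH:9]=[O:4]>>C[C@@:5]12C[C@@H:7]([CH:3]=[CH:8]1)[C@H:9](C(F)(F)F)[O:4]2` carries a methyl group on C5, a hydrogen on C7, and a trifluoromethyl group and a hydrogen on C9. The step drawn here, read from left to right, is a hetero-Diels-Alder reaction of a diene with a heterodienophile. The diene is `C[C:5]1=[CH:8][CH:3]=[CH:7]C1`, a methylcyclopentadiene: its five-membered ring holds the double bonds C8-C5 and C7-C3, and an unlabelled methylene carbon links C5 to C7. The heterodienophile is `[O:4]=[CH:9]C(F)(F)F`, trifluoroacetaldehyde, with its carbon-oxygen double bond between C9 and O4. The product, `C[C@:5]12[CH:8]=[CH:3][C@H:7](C1)[C@H:9](C(F)(F)F)[O:4]2`, is a bicyclic ether. Two bonds form: C7-C9 joins the diene's hydrogen-bearing end to the aldehyde carbon, and C5-O4 joins its methyl-bearing end to the oxygen. C9-O4 drops to a single bond, as do C7-C3 and C8-C5, while C3-C8 rises to a double bond. The new six-membered ring runs through C5, C8, C3, C7, C9 and O4, and the methylene carbon spans it as a one-atom bridge. The ring of six atoms formed by the reacting atoms at the transition state is exo, the reference group being trifluoromethyl. All energies are electronic energies in the gas phase; a reaction energy is the difference between the separate, relaxed molecules of the two sides; one set of geometries, optimised at B3LYP-D3(BJ)/def2-SVP, serves both levels. At B3LYP-D3(BJ)/def2-SVP this step's reaction energy is -20.9 kcal/mol; at B3LYP-D3(BJ)/def2-TZVP it is -13.8 kcal/mol, a shift of +7.1 kcal/mol. Among the 648 steps counted for this class, the shift has a median of +6.6 kcal/mol, eight of ten from +4.2 kcal/mol to +7.8 kcal/mol; among those counted, this step lies inside that span. For a further step of this class, add 6.6 kcal/mol to the value at B3LYP-D3(BJ)/def2-SVP, and the result estimates its reaction energy at B3LYP-D3(BJ)/def2-TZVP, usually to within 2.4 kcal/mol (how far the span above reaches from its median); what the margin covers is the shift's spread among the counted steps, not the error of either level. This step by the rule: -20.9 kcal/mol plus 6.6 kcal/mol comes to -14.3 kcal/mol, where B3LYP-D3(BJ)/def2-TZVP gives -13.8 kcal/mol; the difference, 0.5 kcal/mol, is inside the margin.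

How often such an estimate holds was counted on some computed cases of the class; for further cases it may hold less often.

This step's reaction energy is better taken from ωB97M-V/def2-TZVP, which on the same geometries gives -23.3 kcal/mol.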